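What does the step `c1(OC[CH:2]=[CH2:8])c(C)c(cc([C@@]2(C(C)(C)CCC2)C)[c:5]1)OC>>CC1(CCC[C@]1(C)c1cc(OC)c(c2OC[C@@H:2]([CH2:8])[c:5]12)C)C` cost? In kind, the step is an attack of an aryl radical on an allyl group that makes a five-membered ring. What has to change between the two drawings? One bond forms, C2-C5, between the benzene ring carbon C5, which carries the open valence, and the inner allyl carbon C2. C8-C2 turns into a single bond, and C8 becomes a methylene end on the new ring. Which groups stand next to the reacting atoms? One neighbour of C5 is the ring carbon bearing the ether oxygen, and a methylene group links that oxygen to C2. The other neighbour of C5 bears a cyclopentyl ring with three methyl groups.

How close do C5 and C2 stand where the energy peaks, and how much of the double bond has been given up there? The yardstick is C8-C2 measuring 1.32 Å in the path's first minimum. The calculation then has C2-C5 measuring 2.26 Å at the saddle, beside C8-C2 at 1.35 Å at the transition state. The finished ring has C2-C5 of length 1.53 Å at the end of the path and C8-C2 measuring 1.49 Å in the path's last minimum.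

Two questions remain: the height of the climb and the balance of the step. For these, barriers start from the minimum at the start of the path, in gas-phase electronic energy. The source of both geometries and energies is the neural network potential OrbMol v2. How high, then, is the climb? The closure faces a 4.6 kcal/mol barrier. And where does the step finish? It comes out with a reaction energy of -30.3 kcal/mol, between the two end minima. One starting conformer underlies the barrier. The potential mimics ωB97M-V/def2-TZVPD.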